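`C[C:3]1=[CH:7][S:6][C@H:9]1OC(F)(F)F`

The reactant is a ring of four atoms, one of them sulfur, with one carbon-carbon double bond in the ring. A methyl group sits on C3, one end of that double bond, whose other end, C7, carries a hydrogen and is bonded to S6. C9, the ring carbon between S6 and C3, carries a hydrogen and a trifluoromethoxy group, whose oxygen is bonded directly to C9, and it is the one stereocentre of the reactant. The reaction as drawn is `C[C:3]1=[CH:7][S:6][C@H:9]1OC(F)(F)F>>C/[C:3]([CH:7]=[S:6])=[CH:9]\OC(F)(F)F`.

The step drawn here, read from left to right, is a four-electron ring opening of a 2H-thiete. The bond orders are of Wiberg's kind, in the IAO basis and the charges are IAO charges.

In the drawn product the ring is gone. S6-C9 breaks. S6-C7 rises to a double bond, and S6 ends up bonded to C7 alone. C3-C9 rises to a double bond, drawn with a defined configuration, and that double bond carries the methyl group at C3 and the trifluoromethoxy group at C9. C7-C3 drops to a single bond, which joins the new carbon-sulfur double bond to the new carbon-carbon double bond. The trifluoromethoxy group and the methyl group stay on the atoms that bore them in the reactant. The drawn structures leave three things open: the place of the transition state, the progress of S6-C9 there and the height of the barrier.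

The level is B3LYP-D3(BJ)/def2-SVP in the gas phase, the energies are given in electronic energy and a barrier is counted from the minimum at the reactant end of the path, unless something else is named. The path has a single stage. The bond to look at along it is S6-C9, the one drawn as breaking. 3% of the way along the stretch of the path in which the bonds change, the electronic energy at B3LYP-D3(BJ)/def2-SVP in the gas phase lies 5.1 kcal/mol above the minimum at the reactant end of the path; S6-C9 measures 2.00 Å (bond order 0.89).

Where does the transition state lie? The transition state lies at 55% of the stretch of the path in which the bonds change. How far has the breaking bond come at that point? Early or late is judged here by the bond order: the breaking bond has come 50% of its way at the transition state (early under 40%, late over 60%), which makes it central; the place on the way, in per cent of the stretch, is a second measure. At which place on the stretch does S6-C9 reach the middle of its change? S6-C9 reaches half of its change at 55% of the stretch of the path in which the bonds change.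

How high does the energy stand at the saddle point? The calculation gives a barrier that comes to 16.3 kcal/mol above the minimum at the reactant end of the path, in electronic energy at B3LYP-D3(BJ)/def2-SVP in the gas phase. Beside it stands a barrier that comes to 22.4 kcal/mol above the minimum at the reactant end of the path, in electronic energy at ωB97M-V/def2-TZVP//B3LYP-D3(BJ)/def2-SVP in the gas phase.

S6 and C9 remain the atoms to look at. 74% of the way along the stretch of the path in which the bonds change, the electronic energy at B3LYP-D3(BJ)/def2-SVP in the gas phase lies 13.2 kcal/mol above the minimum at the reactant end of the path; S6-C9 measures 2.61 Å (bond order 0.29). From the point at 74% of that stretch the energy has 22.3 kcal/mol yet to fall to the minimum at the product end of the path. The step has a reaction energy of -9.1 kcal/mol between the minima at the two ends of the path, in electronic energy at B3LYP-D3(BJ)/def2-SVP in the gas phase.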